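In `C[C:9]1=[C:3](N)C[C:8](N)=[N:2]N1>>C[C@@:9]12N[N:2]1[C@:8]1(N)C[C@@:3]12N`, C8-C3 and C9-N2 have to be made, while C9-C3 and C8-N2 each drops to a single bond. The bonds that change in this step: a carbon-carbon bond forms, a carbon-nitrogen bond forms, a carbon-carbon double bond becomes a single bond and a carbon-nitrogen double bond becomes a single bond; the members of its class, steps that start from one molecule, drawn from a public data set and recomputed here, share this pattern. In the steps of one class the same bonds change and the same ones share an atom; the members have at most 9 non-hydrogen atoms. The reactant `C[C:9]1=[C:3](N)C[C:8](N)=[N:2]N1` is one six-membered ring with two adjacent nitrogens. Going round it from C9: C9 carries a methyl group and is double-bonded to C3; C3 carries an amino group and is joined to a methylene carbon; that carbon is joined to C8, which carries another amino group and is double-bonded to N2; N2 is bonded to a ring nitrogen bearing a hydrogen, and that nitrogen closes the ring at C9. Each of the four reacting atoms belongs to one of the two double bonds, and each new bond joins an atom of one double bond to an atom of the other. The product `C[C@@:9]12N[N:2]1[C@:8]1(N)C[C@@:3]12N` has three rings. C8-C3 closes a three-membered ring with the methylene carbon, C9-N2 closes a three-membered ring with the hydrogen-bearing nitrogen, and a four-membered ring of C9, N2, C8 and C3 lies between them. C9, C3 and C8 now each bear four single bonds, and N2 bears three. On geometries from B3LYP-D3(BJ)/def2-SVP throughout: electronic energies in the gas phase, with barriers from the minimum at the reactant end of the path. -0.7 kcal/mol: by so much this step's barrier moves from B3LYP/def2-SVP, 99.5 kcal/mol, to B3LYP-D3(BJ)/def2-SVP, 98.8 kcal/mol. The 91 steps of its class computed alike show -0.4 kcal/mol in the median for that change, eight of ten between -1.6 kcal/mol and +0.5 kcal/mol: this step lies inside that span. The class's median move is small, -0.4 kcal/mol, so it is the allowance that counts; take the barrier at B3LYP/def2-SVP of a next step computed alike and add the median of its class; the barrier at B3LYP-D3(BJ)/def2-SVP should lie within 1.2 kcal/mol of that: eight of ten or more of the counted steps lay inside. Taken as it is, this step's barrier at B3LYP/def2-SVP misses the one at B3LYP-D3(BJ)/def2-SVP by 0.7 kcal/mol; the sum with the median, 99.1 kcal/mol, is 0.3 kcal/mol off, within the allowance. The 91 steps counted include this step. This step's barrier is better taken from ωB97M-V/def2-TZVP, which on the same geometries gives 90.2 kcal/mol.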